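We stand at the reactant end of the path, and all we have on the board is the drawing: `CO[B:4](OC)[CH2:2]/[CH:3]=[CH:7]/C(C)=O>>CO[B:4](OC)[C@@H:7](C(C)=O)[CH:3]=[CH2:2]`. As drawn, from left to right, this step is a 1,3-borotropic shift of an allylboron compound. On the left, B4 carries two methoxy groups and is bonded to C2, a methylene carbon. C2 is bonded to C3, and C3 and C7 share a double bond. C7 carries one hydrogen and an acetyl group. On the right, B4 with its two methoxy groups is bonded to C7, which keeps its hydrogen and its acetyl group. C3 and C2 now share the double bond, and C2 is a methylene end. C7 on the right bears four different groups, so it is a stereocentre, and the drawing gives it one configuration.

So the drawing asks for one new bond and one lost bond: B4-C7 forms and B4-C2 breaks. In the same step C2-C3 rises to a double bond and C3-C7 drops to a single bond. The boron ends up on the carbon that carries the acetyl group.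

Two conventions go on the board now. By bond order is meant the Wiberg bond order in the IAO basis, by charge the IAO charge. What follows is electronic energy at B3LYP-D3(BJ)/def2-SVP in the gas phase wherever nothing else is named, with each barrier counted from the minimum at the reactant end of the path.

We keep our eyes on B4, C2 and C7 along the path. The path has a single stage. Where does the transition state lie? The transition state lies at 58% of the stretch of the path in which the bonds change. Turning to B4 and its bonds to C2 and C7, 58% into the stretch of the path in which the bonds change, the electronic energy at B3LYP-D3(BJ)/def2-SVP in the gas phase stands at 36.8 kcal/mol above the minimum at the reactant end of the path; B4-C7 is 1.99 Å long (bond order 0.38), B4-C2 is 1.93 Å long (0.44). How far have the bond changes come there? Judged by how far the bond changes have come at the transition state, 48% on average (under 40% early, over 60% late), the transition state is central; the per cent of the stretch says where it lies on the way, which is another measure. How high is the barrier? The climb comes out as a barrier of 36.8 kcal/mol in electronic energy above the minimum at the reactant end of the path at B3LYP-D3(BJ)/def2-SVP in the gas phase. Beside it stands a barrier of 36.5 kcal/mol in electronic energy above the minimum at the reactant end of the path at ωB97M-V/def2-TZVP//B3LYP-D3(BJ)/def2-SVP in the gas phase.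

The shape of the transition state is s-cis: the non-reacting carbonyl group on C7 has its oxygen on the same side of its bond to C7 as the double bond C3-C7.

Then, for B4-C7 and B4-C2 once more, 100% into the stretch of the path in which the bonds change, the electronic energy at B3LYP-D3(BJ)/def2-SVP in the gas phase stands at 13.6 kcal/mol above the minimum at the reactant end of the path; B4-C7 is 1.62 Å long (bond order 0.82), B4-C2 is 2.58 Å long (0.07). The point at 100% of that stretch is not the path's end: its energy stands 11.2 kcal/mol above the minimum at the product end of the path. For the whole step the calculation gives a 2.4 kcal/mol reaction energy in electronic energy between the minima at the two ends of the path at B3LYP-D3(BJ)/def2-SVP in the gas phase.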